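For the reaction `COc1cccc([C@@H:9]2[CH:5]=[CH:2][CH2:4][S@:7](=O)[O:1]2)c1>>COc1cccc(/[CH:9]=[CH:5]/[CH:2]=[CH2:4])c1.O=[S:7]=[O:1]`, which bonds change between the labelled atoms, and how high is the barrier of the step? C9 is a ring carbon that bears one hydrogen and a meta-methoxyphenyl group, and it is bonded to the ring oxygen O1 and to the alkene carbon C5. C4 is a methylene carbon, bonded to the other alkene carbon, C2, and to the sulfur S7. S7 bears C4, O1 and a second oxygen outside the ring, joined to it by a double bond. The ring has six atoms, in the order O1, C9, C5, C2, C4, S7, and its one double bond lies between C5 and C2. C9 and S7 are both stereocentres as drawn. The step drawn here, read from left to right, is a retro-hetero-Diels-Alder loss of sulfur dioxide from a sultine to a diene.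

One molecule gives two, and no hydrogen changes its place. Two bonds break, C4-S7 and C9-O1, and the ring opens at both. S7 keeps its outer oxygen and O1, and O1-S7 rises to a double bond, so the sulfur leaves as sulfur dioxide, with two double-bonded oxygens and no carbon. In the carbon chain, C4-C2 rises to a double bond, C5-C9 rises to a double bond, and C2-C5 drops to a single bond. The new diene ends in a methylene group at C4, and C9 now bears its aryl group trans to C2 across the new double bond. The methoxy group and the benzene ring are drawn unchanged on both sides.

On geometries from B3LYP-D3(BJ)/def2-SVP throughout: electronic energies in the gas phase, with barriers from the reactant at its lowest located minimum. +3.3 kcal/mol: by so much this step's barrier moves from B3LYP-D3(BJ)/def2-SVP, 16.1 kcal/mol, to ωB97M-V/def2-TZVP, 19.4 kcal/mol. That move has a median of +5.6 kcal/mol in its class (78 steps computed alike) and runs from +3.5 kcal/mol to +8.1 kcal/mol in eight of ten: this step lies under the lower end of that span. The barrier at B3LYP-D3(BJ)/def2-SVP with the class's median added came within 2.5 kcal/mol of the barrier at ωB97M-V/def2-TZVP in eight of ten or more of these steps: allow for as much on a next step of the class. Held against this step: the sum, 21.7 kcal/mol, lies 2.3 kcal/mol from the barrier at ωB97M-V/def2-TZVP, 19.4 kcal/mol: inside the allowance.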